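`c1coc(/[CH:5]=[CH:8]\[O:7][CH2:9][C:2]#[CH:3])c1`

A furan ring sits on C5, the carbon at one end of a double bond to C8. C8 carries the oxygen O7, and O7 leads through the methylene carbon C9 to C2. C2 is joined by a triple bond to C3, the terminal alkyne carbon. As drawn, the step is `c1coc(/[CH:5]=[CH:8]\[O:7][CH2:9][C:2]#[CH:3])c1>>c1coc([C@H:5]([CH:3]=[C:2]=[CH2:9])[CH:8]=[O:7])c1`. As drawn, from left to right, this step is a propargyl Claisen-type [3,3]-sigmatropic rearrangement to an allene.

Which bonds must change? C5-C3 forms and O7-C9 breaks, and the reacting atoms form a ring of six atoms at the transition state. C8-O7 rises to a double bond, C9-C2 rises to a double bond, C2-C3 drops from a triple to a double bond, and C5-C8 drops to a single bond. The product carries an aldehyde group and an allene on C5, beside the furan ring.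

What should such a change cost, and what should it pay? The forecaster reasoned that the linear alkyne would have to bend at C3 and that the furan would lose its conjugation at C5. It expected both to push the barrier up. The forecaster expected a reaction that runs clearly downhill. It reasoned that the new carbonyl would drive the step and that allene formation and the lost furan conjugation would mute the gain.

How high is the climb? Energies are given in electronic energy at ωB97M-V/def2-TZVP//B3LYP-D3(BJ)/def2-SVP in the gas phase, unless something else is named, and a barrier is counted from the reactant at its lowest located minimum. The calculation gives a barrier of 33.7 kcal/mol in electronic energy above the reactant at its lowest located minimum at ωB97M-V/def2-TZVP//B3LYP-D3(BJ)/def2-SVP in the gas phase. The blind forecast of 31.0 kcal/mol for the barrier in electronic energy above the reactant at its lowest located minimum at ωB97M-V/def2-TZVP//B3LYP-D3(BJ)/def2-SVP in the gas phase came out 2.7 kcal/mol too low.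

From where else can the count begin? The path has a minimum at its reactant end, a starting point of its own. Counted from that point, the saddle point stands at a barrier of 33.7 kcal/mol in electronic energy above the minimum at the reactant end of the path at ωB97M-V/def2-TZVP//B3LYP-D3(BJ)/def2-SVP in the gas phase.

What do other levels make of the same structures? On the geometries optimised at B3LYP-D3(BJ)/def2-SVP, the saddle point's and those of the minima on both sides, the barrier in electronic energy above the reactant at its lowest located minimum in the gas phase comes to 27.3 kcal/mol at B3LYP-D3(BJ)/def2-SVP, 26.3 kcal/mol at B3LYP-D3(BJ)/def2-TZVP, 29.7 kcal/mol at PBE0-D3(BJ)/def2-TZVP, 34.8 kcal/mol at ωB97X-D/def2-SVP and 33.7 kcal/mol at ωB97M-V/def2-TZVP. Each shift now starts from the level that made the geometries. In electronic energy in the gas phase, the change from B3LYP-D3(BJ)/def2-SVP to B3LYP-D3(BJ)/def2-TZVP//B3LYP-D3(BJ)/def2-SVP moves the barrier, counted from the reactant at its lowest located minimum, by 1.0 kcal/mol, which counts as about the same. Next, in electronic energy in the gas phase, the change from B3LYP-D3(BJ)/def2-SVP to PBE0-D3(BJ)/def2-TZVP//B3LYP-D3(BJ)/def2-SVP raises the barrier, counted from the reactant at its lowest located minimum, by 2.4 kcal/mol. Then, in electronic energy in the gas phase, the change from B3LYP-D3(BJ)/def2-SVP to ωB97X-D/def2-SVP//B3LYP-D3(BJ)/def2-SVP raises the barrier, counted from the reactant at its lowest located minimum, by 7.5 kcal/mol.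

Where does the step lead? The path ends in a reaction energy in electronic energy between the minima at the two ends of the path at ωB97M-V/def2-TZVP//B3LYP-D3(BJ)/def2-SVP in the gas phase that comes to -16.8 kcal/mol. Beside it stands a reaction energy in electronic energy between the minima at the two ends of the path at B3LYP-D3(BJ)/def2-SVP in the gas phase that comes to -16.8 kcal/mol. The calculation adds a reaction energy in electronic energy between the separate, relaxed molecules of the two sides at ωB97M-V/def2-TZVP//B3LYP-D3(BJ)/def2-SVP in the gas phase that comes to -17.8 kcal/mol. The blind forecast of -12.0 kcal/mol for the reaction energy in electronic energy between the separate, relaxed molecules of the two sides at ωB97M-V/def2-TZVP//B3LYP-D3(BJ)/def2-SVP in the gas phase came out 5.8 kcal/mol too high.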